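Two features of the drawn structures frame this case. The diene `[CH2:4]=[CH:6][CH:8]=[CH2:5]` carries no substituent: its terminal carbons C4 and C5 and its inner carbons C6 and C8 bear hydrogen alone. As drawn, C4 and C5 are equivalent, and so are C6 and C8; the labels become distinct through the bond that each terminus makes. The dienophile `[CH2:3]=[C:9](Cl)C=O` has two different ends. C3 is a methylene end, while C9 bears a chlorine atom and a formyl group.

With the reacting atoms labelled, the reaction is drawn as `[CH2:4]=[CH:6][CH:8]=[CH2:5].O=C[C:9](Cl)=[CH2:3]>>O=C[C@:9]1(Cl)[CH2:5][CH:8]=[CH:6][CH2:4][CH2:3]1`. C4-C3 forms at the methylene end of the dienophile. C5-C9 forms at the carbon that bears the chlorine and the formyl group. In the drawn structures C3-C9 drops to a single bond, C4-C6 drops to a single bond, C8-C5 drops to a single bond, and C6-C8 rises to a double bond. The product is a ring of six carbons, in which C9 keeps its chlorine and its formyl group.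

Both paths make and break these same bonds, and the fork between them lies in the orientation of the formyl group at the transition state. As drawn, the exo path leads to `O=C[C@:9]1(Cl)[CH2:5][CH:8]=[CH:6][CH2:4][CH2:3]1` and the endo path to `O=C[C@@:9]1(Cl)[CH2:5][CH:8]=[CH:6][CH2:4][CH2:3]1`, but these two structures are mirror images, and each path gives both. In the endo transition state the formyl group on the dienophile points towards the diene's two inner carbons; in the exo transition state it points away from them. On each path the reacting atoms form a ring of six atoms. On each path the carbonyl group on C9 is also s-cis, with its oxygen on the same side of its bond to C9 as the double bond C3-C9.

The forecaster reasoned that the paths would differ in which group on C9 would lie beneath the diene. The forecaster expected the formyl carbon and oxygen on the endo path to overlap with the inner carbons and stabilise the transition state. The forecaster expected that the chlorine on the exo path would bring lone-pair repulsion and no stabilisation. The forecaster argued that the unsubstituted diene would offer no penalty to offset this. The forecaster expected that the endo path would have the lower barrier.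

For the energies, energies are given in electronic energy at ωB97M-V/def2-TZVP//B3LYP-D3(BJ)/def2-SVP in the gas phase and a barrier is counted from the separated molecules, unless something else is named. The blind forecast that the endo path would have the lower barrier does not hold: the barrier in electronic energy above the separated molecules at ωB97M-V/def2-TZVP//B3LYP-D3(BJ)/def2-SVP in the gas phase on the endo path, 15.6 kcal/mol, and that on the exo path, 16.6 kcal/mol, are about the same. Stated as a single gap, the barrier in electronic energy above the separated molecules at ωB97M-V/def2-TZVP//B3LYP-D3(BJ)/def2-SVP in the gas phase of the exo path and that of the endo path lie 1.0 kcal/mol apart, which counts as about the same. On the ordering of the two paths, the endo path and the exo path lie too close to name a winner.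

The two products were drawn above, and the energy of the whole reaction comes next. The reaction energy in electronic energy between the separate, relaxed molecules of the two sides at ωB97M-V/def2-TZVP//B3LYP-D3(BJ)/def2-SVP in the gas phase on the endo path, -48.7 kcal/mol, and that on the exo path, -48.7 kcal/mol, are about the same.

The remaining questions concern the transition states: how far each path has carried each new bond, and how C3, C4, C5 and C9 are charged there. For these questions, the charges are IAO charges and the bond orders are of Wiberg's kind, in the IAO basis, at B3LYP-D3(BJ)/def2-SVP. Along the reaction coordinate, the transition state is early in both paths. How do the two new bonds stand relative to each other? Taking one path at a time, C4-C3 is further along than C5-C9 at the exo transition state, and at the endo transition state, C5-C9 is less advanced than C4-C3. Set side by side, the two paths are about the same in the share of its change in bond order that C4-C3 has made, the share of its change in bond order that C5-C9 has made, the charge on C4, the charge on C5, the charge on C3 and the charge on C9, all at the transition state.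

One further pair of barriers stands beside these, from the method used for the geometries. The barrier in electronic energy above the separated molecules at B3LYP-D3(BJ)/def2-SVP in the gas phase on the endo path, 8.1 kcal/mol, is lower than that on the exo path, 9.2 kcal/mol.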